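`[Rh+2:2]<-1<-2<-3<-4(<-[n:3]5c(nc(Nc6cc(F)ccc6)c6CCCCc56)-c5[cH:1]cncc5)([O:5]C(C)=[O:6])<-[c]5([c]1([c]4([c]2([c-]35C)C)C)C)C`

I start with the groups next to Rh2. `[Rh+2:2]<-1<-2<-3<-4(<-[n:3]5c(nc(Nc6cc(F)ccc6)c6CCCCc56)-c5[cH:1]cncc5)([O:5]C(C)=[O:6])<-[c]5([c]1([c]4([c]2([c-]35C)C)C)C)C>>[Rh+2:2]<-1<-2<-3<-4<-5(<-[O:5]=C([OH:6])C)(<-[c]6(C)[c]1(C)[c]2([c]4(C)[c-]63C)C)[c:1]1c(-c2[n:3]5c3CCCCc3c(Nc3cccc(F)c3)n2)ccnc1` The neural network potential OrbMol v2 yielded the geometries and energies. The ligands of Rh2 at the start include pentamethylcyclopentadienyl and acetate. N3 of a pyrimidine ring sits on the metal as well. Arrows mark atoms through which ligands lend electrons to the metal, and neighbouring carbons with arrows are held side-on as one unit. That pyrimidine carries a carbon ring fused beside N3, an amino link to a fluorophenyl ring, and a pyridine ring. C1 belongs to that pyridine ring and holds H1. At the start C1 is within reach of Rh2, a contact that is not drawn. O5 and O6 are the acetate oxygens. I trace what moves. In the drawing Rh2-C1 and H1-O6 form while C1-H1 breaks. In kind, the step is a metalation of an aromatic carbon by rhodium, with the proton passed to a bound carboxylate. At the finish the acid stays on Rh2 through O5, the former H1 sits on O6, and Rh2, N3 and C1 share a new ring. This is a single step of the cycle, from a complex taken as already formed. The system holds a single positive charge, and no counterion was included. The start is the form with one arm of the carboxylate free, and the cost of reaching it from the chelate is not counted. Before any result, I read the forecast.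

The forecaster began with a cationic rhodium centre held by an electron-rich methylated ring. It worked from the drawing, the kind of step and a note on the starting form, with no number in hand. It reasoned that with C1 already touching Rh2 the acetate had opened and most of that cost had been paid, which left a modest barrier. It pictured O6 pulling H1 away in a cyclic arrangement as Rh2 gripped C1. It judged the pyridine ring electron-poor, which made H1 fairly acidic and the coming metal-aryl bond strong, while the fused carbon ring beside N3 pressed on the methylated ring and added some strain as the metallacycle tightened. It placed the saddle point late in metal-carbon bonding, with the proton about midway across. For the end it weighed the strong metal-aryl bond against neutral acetic acid holding on through O5 more weakly than the anionic acetate had, and it settled on a mildly downhill step.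

Now the calculation, bond by bond. C1-H1 is 1.09 Å at the outset and 1.33 Å at the top. For C1-H1 in the transition structure the guess, 1.33 Å, equals what was computed. Rh2-C1 passes from 2.55 Å at the outset to 2.21 Å at the top and to 2.04 Å at the finish. For Rh2-C1 in the transition state the guess was 2.20 Å, 0.01 Å too short. At the top H1-O6 is 1.32 Å, at the finish 0.98 Å. Rh2-O5 moves from 2.05 Å through 2.10 Å at the top to 2.18 Å. The shape of the top comes next. At the top the angle C1-H1-O6 comes to 166°. The angle N3-Rh2-C1 is 77° at the top and 78° at the finish. At the top the angle O5-Rh2-C1 comes to 101°. OrbMol v2 was fitted to ωB97M-V/def2-TZVPD, and a small network trained at that level on like steps corrected the electronic energies. I turn to the energies. The zero is the first minimum, in gas-phase electronic energy. The path crosses a saddle point 6.2 kcal/mol above the start. A single starting conformer stands behind the barrier. The guess for the barrier, 8.0 kcal/mol, proved 1.8 kcal/mol too high. The step ends 8.8 kcal/mol below its start. The same top demands 15.0 kcal/mol for the reverse step. For the end minus the start the guess came to -4.0 kcal/mol, 4.8 kcal/mol too high. Zero-point energy is left out of the electronic energies, while a hydrogen moves in this step.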